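Seeing `C(O)C(CO)(CO)[N:1](CCC[CH2:4][Br:3])Cc1nc(no1)-c1ccccc1>>c1(nc(C[N+:1]2([CH2:4]CCC2)C(CO)(CO)CO)on1)-c1ccccc1.[Br-:3]`, the forecaster thought first of charge: a neutral molecule should separate charge in the gas phase, with nothing there to pay for it.

The drawing shows a displacement of bromide by an amine of the same chain, which closes a ring.

What can be read off the drawing? In the reactant, N1 bears three carbon groups: a carbon with three hydroxymethyl arms, a methylene on the oxadiazole ring, and a four-carbon chain whose end, C4, carries Br3. The product holds a five-membered ring with a formal positive charge on nitrogen, and bromide stands apart. N1-C4 forms and C4-Br3 breaks.

What has to be known next is the height of the barrier. The forecaster reasoned that charge separation in the gas phase would push the barrier up. It thought the carbon with the three hydroxymethyl arms would get in the nitrogen's way as that atom turned quaternary. It reasoned that the oxadiazolylmethyl group would draw electron density from the lone pair and work against positive charge on nitrogen. The forecaster expected the hydroxyl groups to offer the departing bromine weak contacts as it gained negative charge, and these should ease the barrier noticeably. The forecaster judged the balance of these effects and named a figure.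

And the transition state? The forecaster pictured it as late and strongly polarised. It expected C4-Br3 to stretch beyond its normal length. It expected N1-C4 to be substantially formed and longer than its final value.

So much for reasoning; what can be checked?

The origin of both energies and geometries is OrbMol v2 (a neural network potential).

The measure is gas-phase electronic energy, from the minimum on the reactant side.

How high does the barrier lie, then? The calculation gives a 33.7 kcal/mol barrier. The blind forecast of 24.0 kcal/mol for the barrier turned out 9.7 kcal/mol too low. The path was traced from one initial conformer.

And the energy of the whole step? Next comes a reaction energy of 17.7 kcal/mol from the first minimum to the last, the products staying together as an ion pair.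

Then the transition state itself: what binds C4 to N1 and to Br3 there? The Wiberg bond orders come from GFN2-xTB. On that scale, the saddle point shows an N1-C4 bond order of 0.38 in the transition structure and a C4-Br3 bond order of 0.50.

Now the lengths, each beside a second picture for comparison. In the reactant, the computed structure has C4-Br3 measuring 1.95 Å at the reactant end of the path. The computed saddle point has C4-Br3 measuring 2.60 Å in the transition structure. The guess of 2.55 Å for C4-Br3 turned out 0.05 Å too short.

What of the bond that forms? The product has an N1-C4 length of 1.54 Å at the product end of the path. The transition state has N1-C4 at 1.96 Å at the saddle point. The guess of 2.08 Å for N1-C4 lay 0.12 Å too long. The potential was trained to match ωB97M-V in def2-TZVPD. The uphill reaction energy belongs to the gas phase. A polar solvent stabilises the ammonium and bromide ions, and there such a ring closure runs downhill.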